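Follow the reaction `COC(=O)[C@H]1C(C)(C)[C@H:8]2[N:1]=[N:3][C@:9]1(CO)[N:5]=[N:2]2>>COC(=O)[C@H]1C(C)(C)[CH:8]=[N:1][N:3]=[C:9]1CO.[N:2]#[N:5]` from the reactant end to the product end, and state where its transition state lies and how high it stands.

Begin with the drawing. C8 carries one hydrogen and is bonded to the ring carbon with the two methyl groups. C9 carries a hydroxymethyl group and is bonded to the ring carbon with the methyl ester group. These two substituted carbons form a carbon bridge between C8 and C9. Two nitrogen bridges join the same pair of atoms: N1 and N3 share a double bond, with N1 on C8 and N3 on C9, and N5 and N2 share a double bond, with N5 on C9 and N2 on C8. C8 and C9 therefore each hold one bond to each nitrogen bridge.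

Comparing the two sides of the reaction, C9-N5 and N2-C8 break. The atoms N5 and N2 leave as dinitrogen, their bond drawn double on the left and triple on the right. C9-N3 rises to a double bond, C8-N1 rises to a double bond, and N1-N3 drops to a single bond. The ring of the organic product holds C9, N3, N1, C8 and the two substituted carbons, and the hydroxymethyl group stays on C9.

The step drawn here, read from left to right, is a retro-Diels-Alder loss of dinitrogen from the bridged adduct of an azine and an alkene or allene.

For the numbers, what follows is electronic energy at B3LYP-D3(BJ)/def2-SVP in the gas phase, with each barrier counted from the minimum at the reactant end of the path, wherever nothing else is named. For the bonds, the bond orders are of Wiberg's kind, in the IAO basis. The path runs in one stage.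

Take C9-N5 and N2-C8, the two bonds that break. In the calculation, once 2% of the stretch of the path in which the bonds change lies behind, the electronic energy at B3LYP-D3(BJ)/def2-SVP in the gas phase has come to 3.3 kcal/mol above the minimum at the reactant end of the path; C9-N5 measures 1.56 Å (bond order 0.89), N2-C8 measures 1.50 Å (0.94).

Where does the transition state lie? The transition state lies at 30% of the stretch of the path in which the bonds change.

How high is it? The calculation gives a barrier that comes to 10.8 kcal/mol in electronic energy above the minimum at the reactant end of the path at B3LYP-D3(BJ)/def2-SVP in the gas phase. Beside it stands a barrier that comes to 12.7 kcal/mol in electronic energy above the minimum at the reactant end of the path at ωB97M-V/def2-TZVP//B3LYP-D3(BJ)/def2-SVP in the gas phase.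

How far have the two breaking bonds come at the transition state? The two breaking bonds have made 42% of their change in bond order at the transition state, on average: by that measure (under 40% early, over 60% late) it is central; where it lies on the way, in per cent of the stretch, is another measure.

Back to C9-N5 and N2-C8, now on the other side of the transition state. Once 96% of the stretch of the path in which the bonds change lies behind, the electronic energy at B3LYP-D3(BJ)/def2-SVP in the gas phase has come to 16.2 kcal/mol below the minimum at the reactant end of the path; C9-N5 measures 2.46 Å (bond order 0.05), N2-C8 measures 2.44 Å (0.06).

At 96% of that stretch the path is not yet at its end: the energy there lies 18.7 kcal/mol above the minimum at the product end of the path. The step as drawn comes out with a reaction energy that comes to -34.9 kcal/mol in electronic energy between the minima at the two ends of the path at B3LYP-D3(BJ)/def2-SVP in the gas phase.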